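How high is the barrier of `COC/[CH:6]=[CH:9]/[CH:7]=[CH2:4].CO/[CH:2]=[CH:8]/C#N>>COC[C@H:6]1[CH:9]=[CH:7][CH2:4][C@H:2](OC)[C@H:8]1C#N`, and what does that number depend on? C6 carries the methoxymethyl group, while C4 is a bare methylene end. On the other partner, C2 carries the methoxy group and C8 carries the cyano group. C4-C2 forms, C6-C8 forms, and a ring of six atoms closes. C7-C9 rises to a double bond, C4-C7 drops to a single bond, C9-C6 drops to a single bond, and C2-C8 drops to a single bond. The transition state treated here is endo with respect to the cyano group. The step drawn here, read from left to right, is a Diels-Alder reaction.

From the structures one would expect the methoxymethyl group to donate little. The forecaster judged that the cyano and methoxy groups work against each other, and it reasoned that the electronic driving force should stay moderate. The barrier should then be that of a weakly activated pair of partners. The forecaster argued that turning two carbon-carbon pi bonds into two sigma bonds should be strongly exothermic, and it thought that the substituents would trim this only slightly.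

Here the level is ωB97M-V/def2-TZVP//B3LYP-D3(BJ)/def2-SVP in the gas phase, energies are told in electronic energy and a barrier is measured from the separated molecules, save where something else is named. The calculation places the saddle point at a barrier of 23.7 kcal/mol at ωB97M-V/def2-TZVP//B3LYP-D3(BJ)/def2-SVP in the gas phase, in electronic energy, above the separated molecules. The blind forecast of 23.0 kcal/mol for the barrier in electronic energy above the separated molecules at ωB97M-V/def2-TZVP//B3LYP-D3(BJ)/def2-SVP in the gas phase was 0.7 kcal/mol too low, which counts as a hit.

Zero-point energy is the vibrational energy that a molecule keeps even in its lowest vibrational state. Adding this term leads to a barrier of 25.3 kcal/mol at ωB97M-V/def2-TZVP//B3LYP-D3(BJ)/def2-SVP in the gas phase, in electronic energy with zero-point energy, above the separated molecules. Enthalpy brings a barrier of 24.5 kcal/mol at ωB97M-V/def2-TZVP//B3LYP-D3(BJ)/def2-SVP in the gas phase, in enthalpy, above the separated molecules. The next kind of energy is free energy, which comes to a barrier of 38.7 kcal/mol at ωB97M-V/def2-TZVP//B3LYP-D3(BJ)/def2-SVP in the gas phase, in free energy (harmonic, 1 atm), above the separated molecules. Treating the low modes separately gives a barrier of 39.5 kcal/mol at ωB97M-V/def2-TZVP//B3LYP-D3(BJ)/def2-SVP in the gas phase, in free energy (low modes after Grimme, 1 atm), above the separated molecules. A change of standard state gives a barrier of 36.9 kcal/mol at ωB97M-V/def2-TZVP//B3LYP-D3(BJ)/def2-SVP in the gas phase, in free energy (harmonic, 1 M), above the separated molecules. With both changes in place, the step stands at a barrier of 37.6 kcal/mol at ωB97M-V/def2-TZVP//B3LYP-D3(BJ)/def2-SVP in the gas phase, in free energy (low modes after Grimme, 1 M), above the separated molecules.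

All of these counts begin at the separated molecules. The complex of the two partners offers a second zero. Counted from it, the step has a barrier of 28.0 kcal/mol at ωB97M-V/def2-TZVP//B3LYP-D3(BJ)/def2-SVP in the gas phase, in electronic energy, above the complex of the two partners. The same zero in free energy yields a barrier of 31.7 kcal/mol at ωB97M-V/def2-TZVP//B3LYP-D3(BJ)/def2-SVP in the gas phase, in free energy (harmonic, 1 M), above the complex of the two partners.

Now for where the step leads. The path ends with a -30.7 kcal/mol reaction energy at ωB97M-V/def2-TZVP//B3LYP-D3(BJ)/def2-SVP in the gas phase, in electronic energy, between the minima at the two ends of the path. The method used for the geometries gives a -24.8 kcal/mol reaction energy at B3LYP-D3(BJ)/def2-SVP in the gas phase, in electronic energy, between the minima at the two ends of the path. The two sides differ by a -42.5 kcal/mol reaction energy at ωB97M-V/def2-TZVP//B3LYP-D3(BJ)/def2-SVP in the gas phase, in electronic energy, between the separate, relaxed molecules of the two sides. The blind forecast of -35.0 kcal/mol for the reaction energy in electronic energy between the separate, relaxed molecules of the two sides at ωB97M-V/def2-TZVP//B3LYP-D3(BJ)/def2-SVP in the gas phase was 7.5 kcal/mol too high.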